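For the reaction `C[C:5]([CH3:3])=[CH:4]/[C:8](C)=[N:6]/C(F)F>>C[C:5](=[CH2:3])/[CH:4]=[C:8](/C)[NH:6]C(F)F`, which bonds change, how does the path run from the reactant end to the product end, and how high is the barrier?

C3 is a methyl carbon on C5, and C5 bears a second methyl group as well. C5 is double-bonded to C4, which carries one hydrogen. C4 is joined to C8, which bears a methyl group of its own and is double-bonded to N6. N6 carries the difluoromethyl group. The chain C3, C5, C4, C8, N6 links the carbon that holds H3 to the nitrogen that receives it.

As drawn, H3-N6 forms and H3-C3 breaks. C3-C5 rises to a double bond and C4-C8 rises to a double bond, while C5-C4 drops to a single bond and C8-N6 drops to a single bond. C3 is left as a methylene end, and N6 carries the former H3 beside the difluoromethyl group. As drawn, from left to right, this step is a [1,5] sigmatropic shift of hydrogen from a methyl group, cis to the imine carbon and facing the lone pair of nitrogen, to the nitrogen of a 1-azadiene, giving a dienamine.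

The forecaster reasoned that H3 would pass from C3 to N6 in a single event across the chain. It reasoned that the cyclic arrangement would couple the two changes at H3, so neither bond should run clearly ahead of the other. The forecaster concluded that the cyclic geometry would keep the transition state central. The forecaster expected a barrier that would have to pay for H3 bridging two distant termini.

The answer now turns to the calculation. Energies are given in electronic energy at B3LYP-D3(BJ)/def2-SVP in the gas phase and a barrier is counted from the minimum at the reactant end of the path, unless something else is named. By bond order is meant the Wiberg bond order in the IAO basis, by charge the IAO charge.

Look at H3 and its two neighbours C3 and N6 on the climb. 26% into the stretch of the path in which the bonds change, the electronic energy at B3LYP-D3(BJ)/def2-SVP in the gas phase stands at 15.4 kcal/mol above the minimum at the reactant end of the path; H3-N6 is 1.63 Å long (bond order 0.15), H3-C3 is 1.14 Å long (0.76).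

Where does the transition state lie? The transition state comes at 45% of the stretch of the path in which the bonds change. The blind forecast that the transition state would be central holds: early or late is judged here by the bond orders: on average the two forming and breaking bonds have come 52% of their way at the transition state (early under 40%, late over 60%), which makes it central; the place on the way, in per cent of the stretch, is a second measure.

Do the two bonds at H3 change together or one after the other? The blind forecast that the two bonds would change together along the path is left without a verdict here.

How high is the barrier? The calculation gives a 27.8 kcal/mol barrier at ωB97M-V/def2-TZVP//B3LYP-D3(BJ)/def2-SVP in the gas phase, in electronic energy, above the minimum at the reactant end of the path. The path itself has a 23.4 kcal/mol barrier at B3LYP-D3(BJ)/def2-SVP in the gas phase, in electronic energy, above the minimum at the reactant end of the path. The blind forecast of 32.0 kcal/mol for the barrier in electronic energy above the minimum at the reactant end of the path at B3LYP-D3(BJ)/def2-SVP in the gas phase was 8.6 kcal/mol too high.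

The atoms C3, H3 and N6 come up once more on the far side of the saddle point. 48% into the stretch of the path in which the bonds change, the electronic energy at B3LYP-D3(BJ)/def2-SVP in the gas phase stands at 23.1 kcal/mol above the minimum at the reactant end of the path; H3-N6 is 1.28 Å long (bond order 0.49), H3-C3 is 1.43 Å long (0.38).

The path goes on beyond the point at 48% of that stretch: the energy there is still 22.2 kcal/mol above the minimum at the product end of the path. The step has a reaction energy of 0.9 kcal/mol at B3LYP-D3(BJ)/def2-SVP in the gas phase, in electronic energy, between the minima at the two ends of the path.

The blind forecast that the path would run in one stage holds: the path has a single stage.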